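Which bonds change in `FC(F)(F)[C:5](=[NH:2])[O:6][CH2:8]/[CH:3]=[CH:9]/c1ccco1>>FC(F)(F)[C:5]([NH:2][C@@H:9](c1ccco1)[CH:3]=[CH2:8])=[O:6]`, and how far along its path does the saddle point lie?

Begin with the bonds that have to be made and broken: N2-C9 is the new bond, and O6-C8 is lost. As drawn, from left to right, this step is a [3,3]-sigmatropic rearrangement of an allylic imidate to an amide (the Overman type).

Now read the reactant along its chain. C5 is the imidate carbon: it carries the trifluoromethyl group, a double bond to N2 and a single bond to O6. N2 bears one hydrogen. O6 links C5 to C8, a methylene carbon. C8 is joined to C3, and C3 carries a double bond to C9. C9 bears one hydrogen and a furan ring, attached through the ring carbon next to the ring oxygen. That ring has five atoms, and none of its bonds appears among those that change.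

Next, follow the changes around the chain. O6 loses its link to C8 and stays on C5, and C5-O6 rises to a double bond. N2-C5 drops to a single bond, and N2 then holds C5 and C9 by single bonds and keeps its hydrogen. At the other end of the chain, C8-C3 rises to a double bond and C3-C9 drops to a single bond. The three carbons C8, C3 and C9 stay joined in a row. In the reactant, that row hangs on O6 through C8; in the product, it hangs on N2 through C9.

What comes out is an amide: C5 carries the trifluoromethyl group, a double bond to O6 and a single bond to N2. C9 now has four different partners, namely N2, the furan ring, C3 and one hydrogen, and the product is drawn with one configuration at this stereocentre. C3 and C8 make up a vinyl group on C9, with C8 as its methylene end.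

Look once more at what the reacting atoms bear. The trifluoromethyl group sits on C5, bonded to the carbon that holds both N2 and O6. The furan ring sits on C9, the carbon that receives N2. C8 bears two hydrogens and C3 bears one. At the saddle point the reacting atoms N2, C5, O6, C8, C3 and C9 form a ring of six atoms, a chair.

At B3LYP-D3(BJ)/def2-SVP in the gas phase: electronic energies, counted from the minimum at the reactant end of the path; a bond's progress is the share made of its change in Wiberg bond order between the path's two ends. This step's barrier is 30.1 kcal/mol and its reaction energy -10.6 kcal/mol. The saddle point has N2-C9 at 2.30 Å (bond order 0.24) and O6-C8 at 2.14 Å (bond order 0.26). There the two forming and breaking bonds have come 48% of their way on the mean; in its class, 90 steps computed alike, the median is 45% and eight of ten lie between 43% and 48%: this step lies at the upper edge of that span, within a point of its end. These steps split at their median reaction energy, -19.1 kcal/mol: the more downhill half has its saddle points at a median of 45%, the other half at 46%: within a point of each other: in this class the two halves do not part; this step is of the less downhill half. Three classes computed alike, in the order of their median reaction energies, each with that median and with the median of how far the bonds have come at its saddle points: 57 steps of the kind a 1,3-dipolar cycloaddition of an azomethine imine to an alkyne: -58.7 kcal/mol, 24%; this step's own class, 90 steps: -19.1 kcal/mol, 45%; 143 steps of the kind a [2+2] cycloreversion of a beta-lactone to a ketene and a carbonyl compound: +25.4 kcal/mol, 62%. In 0 of every 100 steps of this step's class the bond that stands in N2-C9's place is further along at the saddle point than the one in O6-C8's, in 92 the other way round; in 8 the two are level or no call can be made; in this step O6-C8 is the further along. Eight of ten or more of the steps of this step's class keep within 3 points of its median; allow for as much on a next step of the class.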